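How high is the barrier for this step, and which of its several numbers is the barrier?

Let us read the drawing patiently: `CO[C:9](=[CH2:8])/[C:3]([Si](C)(C)C)=[CH:1]\[CH3:5]>>CO/[C:9]([CH3:8])=[C:3](\[Si](C)(C)C)[CH:1]=[CH2:5]`. C9 carries the methoxy group and the methylene end C8. C3, bonded to C9, carries the trimethylsilyl group. C1, double-bonded to C3, carries the methyl carbon C5, and H5 is one of the hydrogens on C5. The H5-C5 bond breaks and the H5-C8 bond forms. C5-C1 rises to a double bond, C3-C9 rises to a double bond, C1-C3 drops to a single bond and C9-C8 drops to a single bond.

As drawn, from left to right, this step is a [1,5]-sigmatropic hydrogen shift.

The forecaster reasoned that the barrier would be high because a strong carbon-hydrogen bond must break while the pi system reorganizes. The forecaster expected the methoxy group on C9 and the silyl group on C3 to bring the barrier down a little. For the overall energy, the forecaster judged that the more substituted internal double bond would outweigh the terminal vinyl group left over, and it expected a step running downhill.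

One convention comes with everything below: what follows is electronic energy at ωB97M-V/def2-TZVP on geometries from B3LYP-D3(BJ)/def2-SVP in the gas phase, with each barrier counted from the reactant at its lowest located minimum, wherever nothing else is named. The calculation finds a barrier that comes to 39.5 kcal/mol above the reactant at its lowest located minimum, in electronic energy at ωB97M-V/def2-TZVP//B3LYP-D3(BJ)/def2-SVP in the gas phase. As for the height of the climb, the blind forecast of 34.0 kcal/mol for the barrier in electronic energy above the reactant at its lowest located minimum at ωB97M-V/def2-TZVP//B3LYP-D3(BJ)/def2-SVP in the gas phase came out 5.5 kcal/mol too low.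

Now we walk through the kinds of energy. Zero-point energy comes next, with a barrier that comes to 36.7 kcal/mol above the reactant at its lowest located minimum, in electronic energy with zero-point energy at ωB97M-V/def2-TZVP//B3LYP-D3(BJ)/def2-SVP in the gas phase. The enthalpy of activation is the difference in enthalpy between the saddle point and the reactant, the electronic energy plus zero-point and thermal terms. For the enthalpy, the saddle point stands at a barrier that comes to 36.1 kcal/mol above the reactant at its lowest located minimum, in enthalpy at ωB97M-V/def2-TZVP//B3LYP-D3(BJ)/def2-SVP in the gas phase. The harmonic free energy brings a barrier that comes to 37.5 kcal/mol above the reactant at its lowest located minimum, in free energy (harmonic, 1 atm) at ωB97M-V/def2-TZVP//B3LYP-D3(BJ)/def2-SVP in the gas phase. Last in this line comes a barrier that comes to 37.2 kcal/mol above the reactant at its lowest located minimum, in free energy (low modes after Grimme, 1 M) at ωB97M-V/def2-TZVP//B3LYP-D3(BJ)/def2-SVP in the gas phase.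

Turn next to the method. Level after level on the same structures (the saddle point and the minima on both sides, from B3LYP-D3(BJ)/def2-SVP), the barrier in electronic energy above the reactant at its lowest located minimum in the gas phase reads 34.8 kcal/mol at B3LYP-D3(BJ)/def2-SVP, 39.2 kcal/mol at M06-2X/6-311+G(d,p), 39.5 kcal/mol at M06-2X/def2-TZVP, 38.8 kcal/mol at ωB97X-D/6-311+G(d,p) and 39.5 kcal/mol at ωB97M-V/def2-TZVP.

Solvent comes last: at B3LYP-D3(BJ)/def2-SVP, in electronic energy, the SMD (solvation model based on density) continuum model of acetonitrile in place of the gas phase moves the barrier, counted from the reactant at its lowest located minimum, by 0.1 kcal/mol: the two values count as about the same, and at B3LYP-D3(BJ)/def2-SVP, in electronic energy, the SMD (solvation model based on density) continuum model of toluene in place of the gas phase moves the barrier, counted from the reactant at its lowest located minimum, by 0.0 kcal/mol: the two values count as about the same.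

The step closes on a 3.4 kcal/mol reaction energy between the minima at the two ends of the path, in electronic energy at ωB97M-V/def2-TZVP//B3LYP-D3(BJ)/def2-SVP in the gas phase. The blind forecast of -3.0 kcal/mol for the reaction energy in electronic energy between the reactant and the product, each at its lowest located minimum at ωB97M-V/def2-TZVP//B3LYP-D3(BJ)/def2-SVP in the gas phase came out 6.4 kcal/mol too low.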